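On the board we have `CS(=O)(=O)[C:7]([CH:4]=[CH2:6])=[CH2:8].CCC[CH:3]=[O:5]>>CCC[C@H:3]1[CH2:6][CH:4]=[C:7](S(C)(=O)=O)[CH2:8][O:5]1`, and the bonds to make are C6-C3 and C8-O5. C3-O5 drops to a single bond, C6-C4 and C7-C8 each drop to a single bond, and C4-C7 rises to a double bond. Read off the drawing, C3 ends up joined to C6 and O5 to C8, so a ring of six atoms closes, with O5 in it.

Now the one change. The diene drawn here is `[CH2:6]=[CH:4][C:7](=[CH2:8])S(C)(=O)=O`, with the methylsulfonyl group on C7; the other member has `[CH2:6]=[CH:4][C:7](=[CH2:8])Br`, with bromine in that place, and both take up the same aldehyde, `CCC[CH:3]=[O:5]`. C7 forms neither of the new bonds. It stands right next to C8, the atom that takes up O5, and C6 lies at the other end of the diene.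

We have questions to put to the calculation. How high is the barrier for each member, and what does the swap of group do to it? What happens at C8-O5, right beside the group, and what at C6-C3?

What follows is electronic energy at ωB97M-V/def2-TZVP on geometries from B3LYP-D3(BJ)/def2-SVP in the gas phase, with each barrier counted from the separated molecules, wherever nothing else is named. Each member's transition state is the exo one; the endo paths are not compared here. Across the pair, from the bromo member to the methylsulfonyl member the barrier in electronic energy above the separated molecules at ωB97M-V/def2-TZVP//B3LYP-D3(BJ)/def2-SVP in the gas phase goes down by 5.3 kcal/mol, from 28.9 kcal/mol to 23.6 kcal/mol.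

Now the two saddle points, one bond at a time. We begin with C8-O5, beside the group: how long is it in each optimised structure? C8-O5 at the transition state of the bromo member, 2.00 Å, is longer than that bond at the transition state of the methylsulfonyl member, 1.95 Å. Then C6-C3, at the opposite end of the diene: what length does the calculation find there? C6-C3 at the transition state of the bromo member, 2.09 Å, is shorter than that bond at the transition state of the methylsulfonyl member, 2.13 Å.

A length is a distance, and we also want to follow the bonding itself. The bond orders are of Wiberg's kind, in the IAO basis, at B3LYP-D3(BJ)/def2-SVP. How do the two new bonds stand against each other? Taking the methylsulfonyl member alone, at the transition state of the methylsulfonyl member, C6-C3 and C8-O5 are about equally far along. Now we set the two members side by side. The two members are about the same in the share of its change in bond order that C6-C3 has made and the share of its change in bond order that C8-O5 has made, all at the transition state. Where does each saddle point lie along the path? The transition state is central in both members.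

Where does the step end? On the product side we draw `CCC[C@H:3]1[CH2:6][CH:4]=[C:7](S(C)(=O)=O)[CH2:8][O:5]1` and `CCC[C@@H:3]1[CH2:6][CH:4]=[C:7](Br)[CH2:8][O:5]1`, each with C4-C7 now a double bond. The reaction energy in electronic energy between the separate, relaxed molecules of the two sides at ωB97M-V/def2-TZVP//B3LYP-D3(BJ)/def2-SVP in the gas phase for the bromo member, -28.2 kcal/mol, is higher than that for the methylsulfonyl member, -30.3 kcal/mol.

A second pair of barriers belongs on the board: the barrier in electronic energy above the separated molecules at B3LYP-D3(BJ)/def2-SVP in the gas phase for the bromo member, 24.0 kcal/mol, is higher than that for the methylsulfonyl member, 18.5 kcal/mol.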